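Start from the drawing: `CC[N+:5](=[CH2:2])[O-:9].CCC(=O)/[CH:1]=[CH:7]/C>>CCC(=O)[C@H:1]1[O:9][N:5](CC)[CH2:2][C@@H:7]1C`. In the first partner, N5 carries the ethyl group and the formal positive charge, O9 sits on N5 with the formal negative charge, and C2 is the methylene end. In the second partner, C1 carries the propanoyl group, C7 carries a methyl group, and the double bond joins the two. The step drawn here, read from left to right, is a 1,3-dipolar cycloaddition of a nitrone to an alkene. C2-C7 and O9-C1 are the new bonds, while C2-N5 and C7-C1 each drop to a single bond. The product ring holds five atoms: O9, N5, C2, C7 and C1. This saddle point is the exo one, s-cis at the carbonyl group on C1.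

Reading only these structures, the forecaster reasoned that the ketone on C1 would lower the empty orbital of the alkene, and that this would ease the barrier. The methyl group on C7 should resist the approach of C2 and slow the step. The forecaster reasoned that two sigma bonds would replace two pi bonds, and that the lost conjugation in both partners would count against this.

Now the energies: one saddle point, several honest numbers for it. Here the level is ωB97M-V/def2-TZVP//B3LYP-D3(BJ)/def2-SVP in the gas phase, energies are told in electronic energy and a barrier is measured from the separated molecules, save where something else is named. How high is the climb in the plainest kind of energy? The saddle point stands at a barrier of 8.6 kcal/mol at ωB97M-V/def2-TZVP//B3LYP-D3(BJ)/def2-SVP in the gas phase, in electronic energy, above the separated molecules. The blind forecast of 13.0 kcal/mol for the barrier in electronic energy above the separated molecules at ωB97M-V/def2-TZVP//B3LYP-D3(BJ)/def2-SVP in the gas phase proved 4.4 kcal/mol too high.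

Walk through the other kinds in order. Zero-point energy comes next, with a barrier of 10.2 kcal/mol at ωB97M-V/def2-TZVP//B3LYP-D3(BJ)/def2-SVP in the gas phase, in electronic energy with zero-point energy, above the separated molecules. Enthalpy brings a barrier of 9.6 kcal/mol at ωB97M-V/def2-TZVP//B3LYP-D3(BJ)/def2-SVP in the gas phase, in enthalpy, above the separated molecules. The harmonic treatment of free energy gives a barrier of 23.3 kcal/mol at ωB97M-V/def2-TZVP//B3LYP-D3(BJ)/def2-SVP in the gas phase, in free energy (harmonic, 1 atm), above the separated molecules. The low modes after Grimme give a barrier of 23.8 kcal/mol at ωB97M-V/def2-TZVP//B3LYP-D3(BJ)/def2-SVP in the gas phase, in free energy (low modes after Grimme, 1 atm), above the separated molecules.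

A free energy's standard state is the reference at which its species are counted: for dissolved species that is a concentration of unit molarity, where the other convention uses a fixed pressure. On that molar footing the harmonic treatment gives a barrier of 21.4 kcal/mol at ωB97M-V/def2-TZVP//B3LYP-D3(BJ)/def2-SVP in the gas phase, in free energy (harmonic, 1 M), above the separated molecules. The Grimme treatment then gives a barrier of 21.9 kcal/mol at ωB97M-V/def2-TZVP//B3LYP-D3(BJ)/def2-SVP in the gas phase, in free energy (low modes after Grimme, 1 M), above the separated molecules.

Last, where the step leads. The path shows a -23.3 kcal/mol reaction energy at ωB97M-V/def2-TZVP//B3LYP-D3(BJ)/def2-SVP in the gas phase, in electronic energy, between the minima at the two ends of the path. The geometry level shows a -16.8 kcal/mol reaction energy at B3LYP-D3(BJ)/def2-SVP in the gas phase, in electronic energy, between the minima at the two ends of the path. The step has a -32.1 kcal/mol reaction energy at ωB97M-V/def2-TZVP//B3LYP-D3(BJ)/def2-SVP in the gas phase, in electronic energy, between the separate, relaxed molecules of the two sides. The blind forecast of -30.0 kcal/mol for the reaction energy in electronic energy between the separate, relaxed molecules of the two sides at ωB97M-V/def2-TZVP//B3LYP-D3(BJ)/def2-SVP in the gas phase proved 2.1 kcal/mol too high.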